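Here is today's step, with nothing but the structures to go on: `Fc1ccc([C:1]#[N+:3][O-:6])cc1.CC(=O)[C:5]#[CH:8]>>CC(=O)[c:5]1[o:6][n:3][c:1](-c2ccc(F)cc2)[cH:8]1`. The forecaster thought of the acetyl group on the alkyne, which should speed this step.

The step drawn here, read from left to right, is a 1,3-dipolar cycloaddition of a nitrile oxide to an alkyne.

Partner A is `[O-:6][N+:3]#[C:1]c1ccc(F)cc1`, which bears C1, N3 and O6, and partner B is `[CH:8]#[C:5]C(C)=O`, which bears C5 and C8.

Read the atoms off with me before you go further. In partner A, C1 carries the fluorophenyl ring and is joined to N3, and N3 is joined to O6. In partner B, C8 is the terminal carbon with its hydrogen, and C5 carries the acetyl group. Which bonds must form? Two of them, C1-C8 and O6-C5, and in the product they close a five-membered ring that holds C1, N3, O6, C5 and C8.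

Now put yourself in the forecaster's place. How long would those two bonds be at the saddle point? The forecaster expected C1-C8 to be the shorter of the pair, since the terminal carbon would be easy to reach and C1 would be the more reactive end of the dipole. It reasoned that O6-C5 would stay longer, because a forming oxygen-carbon bond should stay long at a carbon with an acetyl group on it.

What look would that give the transition state? The forecaster concluded that both forming bonds would still be long at the saddle point, and that the transition state would be early.

And the barrier, the question you care about most? The forecaster judged that the fluorophenyl group on C1 would raise the barrier slightly, and that the acetyl group would compensate for this. It reasoned that the association within the complex of the two partners would have to be given back, which should add somewhat to the climb.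

Now open the calculation, and begin with the geometry. The saddle point has a single imaginary frequency of 418i cm-1, and the path has a single stage. In that imaginary mode, of the stretching of the two forming bonds in the imaginary mode, C1-C8 makes up 76%, and of the stretching of the two forming bonds in the imaginary mode, O6-C5 makes up 24%.

What about the carbon-carbon contact? The optimised structure has a C1-C8 distance of 2.16 Å at the transition state. The forecast of 2.18 Å for C1-C8 turned out 0.02 Å too long, which counts as a hit.

Go to the oxygen end of the ring, and you find an O6-C5 distance of 2.44 Å. The forecast of 2.45 Å for O6-C5 turned out 0.01 Å too long, which counts as a hit.

For comparison, look at the finished ring, with a C1-C8 distance of 1.43 Å at the product end of the path and an O6-C5 distance of 1.35 Å.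

Turn now from lengths to bonding: the charges are IAO charges and the bond orders are of Wiberg's kind, in the IAO basis, at B3LYP-D3(BJ)/def2-SVP. How far have the new bonds come? The saddle point carries a bond order of 0.29 for C1-C8 at the transition state and a bond order of 0.16 for O6-C5. Measured along the path, C1-C8 has made 24% of its change in bond order, and O6-C5 has made 14% of its change in bond order. For the pair, the two forming bonds have made 19% of their change in bond order on average, and the calculation adds a synchronicity of 0.75 at the transition state. The blind forecast that the transition state would be early holds: the transition state is early.

Where does the charge go on the way up? Partner A has given up 0.05 e of charge at the transition state, and partner B has taken up 0.05 e of charge at the transition state. Now compare the frontier orbitals of the two partners: the gap from the HOMO of partner A to the LUMO of partner B at B3LYP-D3(BJ)/def2-SVP, 4.7 eV, is smaller than the gap from the HOMO of partner B to the LUMO of partner A at B3LYP-D3(BJ)/def2-SVP, 5.9 eV.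

You need one convention before the energies: the setting, unless another is named: enthalpy, ωB97X-D/def2-TZVP//B3LYP-D3(BJ)/def2-SVP, the gas phase, with a barrier measured from the complex of the two partners. What does it cost to bend the two partners into their shapes at the saddle point? The electronic distortion energy of partner A at B3LYP-D3(BJ)/def2-SVP in the gas phase, 15.4 kcal/mol, is larger than that of partner B, 5.1 kcal/mol. Against that cost stands an electronic interaction energy of -13.3 kcal/mol between the two distorted partners at the transition state at B3LYP-D3(BJ)/def2-SVP in the gas phase.

What does the step deliver once the ring is closed? The calculation arrives at a reaction energy of -76.7 kcal/mol between the minima at the two ends of the path, in enthalpy at ωB97X-D/def2-TZVP//B3LYP-D3(BJ)/def2-SVP in the gas phase.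

How high, then, is the barrier on the way there? With the saddle point and the minima on both sides kept as optimised at B3LYP-D3(BJ)/def2-SVP, the barrier in enthalpy above the complex of the two partners in the gas phase comes to 15.7 kcal/mol at B3LYP-D3(BJ)/def2-SVP, 14.4 kcal/mol at B3LYP/6-31G(d), 15.5 kcal/mol at B3LYP-D3(BJ)/def2-TZVP, 14.4 kcal/mol at PBE0-D3(BJ)/def2-TZVP and 18.7 kcal/mol at ωB97X-D/def2-TZVP. The blind forecast of 14.5 kcal/mol for the barrier in enthalpy above the complex of the two partners at ωB97X-D/def2-TZVP//B3LYP-D3(BJ)/def2-SVP in the gas phase turned out 4.2 kcal/mol too low.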